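`CCO[C@@H:8]([CH:7]=[CH2:6])[O:5][C:4]#[N:3]`

Two bonds carry this rearrangement: N3-C6 forms and O5-C8 breaks. The starting material is `CCO[C@@H:8]([CH:7]=[CH2:6])[O:5][C:4]#[N:3]`, a cyanate whose oxygen O5 is attached to C8, the carbon that also bears the ethoxy group and the vinyl group made of C7 and C6. The product is `CCO/[CH:8]=[CH:7]\[CH2:6][N:3]=[C:4]=[O:5]`, an isocyanate whose nitrogen is attached to C6. Along the way C8-C7 rises to a double bond and C7-C6 drops to a single bond, so the alkene moves one position along the chain. In the cyanate unit, N3-C4 drops to a double bond and C4-O5 rises to a double bond. At the transition state the reacting atoms form a ring of six atoms: N3, C4, O5, C8, C7 and C6. Everything happens within one molecule.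

How high is the climb to that ring? And is there one number for it, or several? A convention comes before any number: unless something else is named, an energy here is an electronic energy at ωB97M-V/def2-TZVP on geometries from B3LYP-D3(BJ)/def2-SVP in the gas phase, and a barrier is counted from the reactant at its lowest located minimum. For this saddle point the calculation gives a 13.0 kcal/mol barrier in electronic energy above the reactant at its lowest located minimum at ωB97M-V/def2-TZVP//B3LYP-D3(BJ)/def2-SVP in the gas phase.

From where is that counted? The minimum at the reactant end of the path is a starting point of its own, and from there the result is a 13.0 kcal/mol barrier in electronic energy above the minimum at the reactant end of the path at ωB97M-V/def2-TZVP//B3LYP-D3(BJ)/def2-SVP in the gas phase.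

What do other levels say about the same structures? Set side by side, keeping the structures of the saddle point and of the minima on both sides as B3LYP-D3(BJ)/def2-SVP gave them, the barrier in electronic energy above the reactant at its lowest located minimum in the gas phase is 8.3 kcal/mol at B3LYP-D3(BJ)/def2-SVP, 9.1 kcal/mol at B3LYP/6-31G(d), 17.3 kcal/mol at M06-2X/6-31G(d), 15.2 kcal/mol at M06-2X/def2-TZVP and 13.0 kcal/mol at ωB97M-V/def2-TZVP. Each can also be held against the geometry's own level. For one of them, in electronic energy in the gas phase, the change from B3LYP-D3(BJ)/def2-SVP to B3LYP/6-31G(d)//B3LYP-D3(BJ)/def2-SVP moves the barrier, counted from the reactant at its lowest located minimum, by 0.8 kcal/mol, which counts as about the same. With another functional, in electronic energy in the gas phase, the change from B3LYP-D3(BJ)/def2-SVP to M06-2X/6-31G(d)//B3LYP-D3(BJ)/def2-SVP raises the barrier, counted from the reactant at its lowest located minimum, by 8.9 kcal/mol. With that functional's other basis, in electronic energy in the gas phase, the change from B3LYP-D3(BJ)/def2-SVP to M06-2X/def2-TZVP//B3LYP-D3(BJ)/def2-SVP raises the barrier, counted from the reactant at its lowest located minimum, by 6.8 kcal/mol.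

What does a surrounding medium do to the number? For toluene, going from the gas phase to a conductor-like polarizable continuum model of toluene at B3LYP-D3(BJ)/def2-SVP, in electronic energy, lowers the barrier, counted from the reactant at its lowest located minimum, by 2.2 kcal/mol. In the other toluene model, going from the gas phase to the SMD (solvation model based on density) continuum model of toluene at B3LYP-D3(BJ)/def2-SVP, in electronic energy, lowers the barrier, counted from the reactant at its lowest located minimum, by 2.5 kcal/mol. For acetonitrile, going from the gas phase to a conductor-like polarizable continuum model of acetonitrile at B3LYP-D3(BJ)/def2-SVP, in electronic energy, lowers the barrier, counted from the reactant at its lowest located minimum, by 4.2 kcal/mol. Finally, going from the gas phase to the SMD (solvation model based on density) continuum model of acetonitrile at B3LYP-D3(BJ)/def2-SVP, in electronic energy, lowers the barrier, counted from the reactant at its lowest located minimum, by 4.8 kcal/mol.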